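`C[N@@H+:6](CC#N)[BH3-:3].O=[C:5]=[O:9]`

How high is the barrier for this step, and does it matter where I start counting?

Start with what sits on the reacting atoms. N6 carries a methyl group, a cyanomethyl group, H6 and the boron B3, and B3 carries H3 and two further hydrogens. The partner is carbon dioxide, with C5 between O9 and a second oxygen. The step as drawn is `C[N@@H+:6](CC#N)[BH3-:3].O=[C:5]=[O:9]>>C[N:6](CC#N)[BH2:3].O=[CH:5][OH:9]`. The step drawn here, read from left to right, is a transfer of two hydrogens from an amine borane to carbon dioxide. Two bonds break, H6-N6 and B3-H3, and two form, H6-O9 and H3-C5.

Before any calculation, what might one expect? The forecaster reasoned that hydride delivery to C5 would be the harder part because carbon dioxide must bend. It reasoned that the cyanomethyl group would make the hydrogen on boron less hydridic and the hydrogen on nitrogen more acidic. The forecaster judged that these effects would roughly offset each other. It expected the weaker hydride to leave this barrier above that of the simplest parent case. The forecaster mistakenly took the dative bond to be broken, though N6 and B3 stay bonded, and argued that a new nitrogen-boron pi interaction would make up for its loss. On that premise, it thought the cyanomethyl group would make that dative bond cheaper to cleave. The forecaster reasoned that turning carbon dioxide into formic acid would cost a little, and that the dehydrogenation side would give back more. It concluded that the step would be exothermic overall.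

Now for the numbers. Here the level is ωB97M-V/def2-TZVP//B3LYP-D3(BJ)/def2-SVP in the gas phase, energies are told in electronic energy and a barrier is measured from the separated molecules, save where something else is named. The saddle point stands at a barrier of 26.5 kcal/mol at ωB97M-V/def2-TZVP//B3LYP-D3(BJ)/def2-SVP in the gas phase, in electronic energy, above the separated molecules. The blind forecast of 28.0 kcal/mol for the barrier in electronic energy above the separated molecules at ωB97M-V/def2-TZVP//B3LYP-D3(BJ)/def2-SVP in the gas phase turned out 1.5 kcal/mol too high, which counts as a hit.

The barrier also depends on the kind of energy. Adding zero-point energy gives a barrier of 24.5 kcal/mol at ωB97M-V/def2-TZVP//B3LYP-D3(BJ)/def2-SVP in the gas phase, in electronic energy with zero-point energy, above the separated molecules. The enthalpy of activation is the heat that must go into bringing the starting molecules to the saddle point. For this step the calculation has a barrier of 23.9 kcal/mol at ωB97M-V/def2-TZVP//B3LYP-D3(BJ)/def2-SVP in the gas phase, in enthalpy, above the separated molecules. Passing to free energy gives a barrier of 34.2 kcal/mol at ωB97M-V/def2-TZVP//B3LYP-D3(BJ)/def2-SVP in the gas phase, in free energy (harmonic, 1 atm), above the separated molecules. The treatment of low modes brings a barrier of 34.8 kcal/mol at ωB97M-V/def2-TZVP//B3LYP-D3(BJ)/def2-SVP in the gas phase, in free energy (low modes after Grimme, 1 atm), above the separated molecules. Changing the standard state gives a barrier of 32.3 kcal/mol at ωB97M-V/def2-TZVP//B3LYP-D3(BJ)/def2-SVP in the gas phase, in free energy (harmonic, 1 M), above the separated molecules. With both changes in place, the step has a barrier of 32.9 kcal/mol at ωB97M-V/def2-TZVP//B3LYP-D3(BJ)/def2-SVP in the gas phase, in free energy (low modes after Grimme, 1 M), above the separated molecules.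

Your second question concerns the zero. The two partners also form a complex, the minimum at the reactant end of the path. Counting from there gives a barrier of 31.6 kcal/mol at ωB97M-V/def2-TZVP//B3LYP-D3(BJ)/def2-SVP in the gas phase, in electronic energy, above the complex of the two partners. The same zero in free energy gives a barrier of 30.9 kcal/mol at ωB97M-V/def2-TZVP//B3LYP-D3(BJ)/def2-SVP in the gas phase, in free energy (harmonic, 1 M), above the complex of the two partners.

How far apart do the two zeros lie? Counted from the complex of the two partners the barrier in electronic energy at B3LYP-D3(BJ)/def2-SVP in the gas phase is 7.0 kcal/mol higher than counted from the separated molecules. The depth of the complex is no sharp number here: in a double-zeta basis close partners borrow each other's basis functions, and that lowers both the complex and the transition state by a few kcal/mol against the separated molecules.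

Where does the step lead? The path has a reaction energy of 0.1 kcal/mol at B3LYP-D3(BJ)/def2-SVP in the gas phase, in electronic energy, between the minima at the two ends of the path. It also has a reaction energy of 1.5 kcal/mol at ωB97M-V/def2-TZVP//B3LYP-D3(BJ)/def2-SVP in the gas phase, in electronic energy, between the minima at the two ends of the path. The step has a reaction energy of -0.2 kcal/mol at ωB97M-V/def2-TZVP//B3LYP-D3(BJ)/def2-SVP in the gas phase, in electronic energy, between the separate, relaxed molecules of the two sides. The blind forecast of -6.0 kcal/mol for the reaction energy in electronic energy between the separate, relaxed molecules of the two sides at ωB97M-V/def2-TZVP//B3LYP-D3(BJ)/def2-SVP in the gas phase turned out 5.8 kcal/mol too low.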